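`[H]/N=C\N(C)[C:6](=C)[N+:8]#[C-:4]`

Which bonds have to be made and broken among C6, C4 and N8 in `[H]/N=C\N(C)[C:6](=C)[N+:8]#[C-:4]>>[H]/N=C\N(C)[C:6](=C)[C:4]#[N:8]`?

A carbon-carbon bond forms and a carbon-nitrogen bond breaks: this step and the other members of its class, steps that start from one molecule, taken from a public data set and computed anew, share this pattern of bonds. The sorting looks at the changing bonds and at which of them share an atom, at nothing beyond in the molecule; the members hold up to 10 non-hydrogen atoms.

What is the reactant? It is a single open-chain molecule built around a tertiary amine nitrogen. That nitrogen carries a methyl group, a carbon that bears one hydrogen and is double-bonded to a nitrogen with a hydrogen of its own, and the carbon C6. The drawing holds no ring.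

What sits at the reacting atoms? C6 has three neighbours: a methylene end, joined by a double bond, the amine nitrogen, and N8, each of the last two joined by a single bond. N8 is the inner atom of an isocyano group and carries a formal positive charge. A triple bond joins it to C4, the terminal atom, which carries a formal negative charge and has no other neighbour.

What changes at these atoms? The group is attached to C6 through N8, and C6-N8 breaks. In the same step C6-C4 forms, with C4 as the new neighbour of C6.

What is new in the product? C6 now bears a cyano group through C4, C4 stands between C6 and N8, and N8 is the terminal atom of the triple bond. The product is drawn with no formal charges.

Measured from the minimum at the reactant end of the path, the two barriers share one level, B3LYP-D3(BJ)/def2-SVP, which also gave geometries and harmonic frequencies; the gas counts as ideal, 1 atm, 298.15 K; in this class one molecule passes through the saddle point. A free energy of activation holds more than the electronic barrier: the changes in zero-point energy and thermal enthalpy, and the entropy change times minus the temperature.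

This step has an electronic barrier of 38.8 kcal/mol; in free energy it stands at 37.1 kcal/mol: a correction of -1.7 kcal/mol. The class is counted over 135 steps: their median correction is -1.6 kcal/mol, and four in five of them fall between -3.1 kcal/mol and -0.2 kcal/mol; the step told here lies inside that range.

A margin of 1.5 kcal/mol around the electronic barrier less 1.6 kcal/mol took in at least four in five of these steps: keep it for a further step. What the median correction gives here, 37.2 kcal/mol, misses the computed 37.1 kcal/mol by 0.1 kcal/mol: inside the margin.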